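Start with the groups on and next to the reacting atoms, and read them off the structures as drawn: `[CH:1]#[N+:4][CH2-:7].COC[CH:8]=[CH2:9]>>COC[C@@H:8]1[CH2:7][N:4]=[CH:1][CH2:9]1`. As drawn, from left to right, this step is a 1,3-dipolar cycloaddition of a nitrile ylide to an alkene. What sits on the nitrile ylide? Hydrogen and nothing else: C1 bears one hydrogen, C7 bears two, and N4 between them bears none. A triple bond joins C1 to N4. N4 carries the formal plus charge, and C7, bound to N4 by a single bond, carries the formal minus charge. And the alkene? Its double bond joins C8 and C9. C9 is a methylene end with two hydrogens. C8 bears one hydrogen and a methoxymethyl group: a methylene carbon links C8 to the ether oxygen, and a methyl group completes the chain on that oxygen. You will notice that neither alkene carbon bears the oxygen directly.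

Which bonds change? Two bonds form. C1-C9 forms between the ylide carbon with one hydrogen and the methylene end of the alkene. C7-C8 forms between the ylide's methylene carbon and the alkene carbon that bears the methoxymethyl group. C9-C8 drops to a single bond. What about the ether chain? Its carbon-oxygen bonds stand unchanged on both sides of the arrow, and it takes no part in the bond changes.

What is new in the product? It is a neutral five-membered ring that holds N4, with a double bond between N4 and C1. C8 is now a stereocentre, drawn with one configuration, and the methoxymethyl group stands on it as the one substituent of the ring.

Both barriers count from the separated molecules, at B3LYP-D3(BJ)/def2-SVP, with geometries and harmonic frequencies of that level, as ideal gases at 298.15 K and 1 atm each; in this class two molecules meet at the saddle point. Added here are the changes in zero-point energy and thermal enthalpy and the entropy term, which is minus the temperature times the change in entropy. A correction of +13.5 kcal/mol leads from 4.0 kcal/mol in electronic energy to 17.5 kcal/mol in free energy. Two molecules become one unit at the saddle point, so free motion turns into vibration: the entropy term alone comes to +12.6 kcal/mol. In the 104 reactions counted for this class the median correction is +13.2 kcal/mol, four in five from +12.6 kcal/mol to +13.8 kcal/mol; here it lies inside that range. A margin of 0.6 kcal/mol around the electronic barrier plus 13.2 kcal/mol took in at least four in five of these reactions: keep it for a further reaction. Here: 4.0 kcal/mol plus 13.2 kcal/mol makes 17.2 kcal/mol, against 17.5 kcal/mol computed: 0.3 kcal/mol apart, inside the margin.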